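What sits on and next to the reacting atoms can be read straight off the drawing: `C[C@H:8]([C:5](CC#N)=[O:9])[Si:7](C)(C)C>>C/[CH:8]=[C:5](/CC#N)[O:9][Si:7](C)(C)C`. As drawn, from left to right, this step is a 1,3-shift of a silyl group from carbon to oxygen. On the left stands a ketone with a silicon atom on the carbon next to the carbonyl group. The carbonyl carbon C5 is double-bonded to O9, and beside C8 its other neighbour is a methylene group that bears a cyano group. C8 holds one hydrogen, a methyl group, C5 and the silicon Si7, and it is drawn as a stereocentre with a defined configuration. Si7 carries three methyl groups, making up a trimethylsilyl group. On the right stands a silyl enol ether. The new bond is Si7-O9, and Si7-C8 is lost. C8-C5 rises to a double bond, and C5-O9 drops to a single bond. O9 now sits between C5 and Si7. C8 is no longer a stereocentre, and the new double bond is drawn with a defined geometry: the methyl group on C8 and the methylene group on C5 stand on opposite sides of it. The comparison is of electronic energies in the gas phase; the geometries come from B3LYP-D3(BJ)/def2-SVP and stay the same at both levels; each reaction energy is taken between the reactant and the product, each at its lowest located minimum. At B3LYP-D3(BJ)/def2-SVP this step's reaction energy is -11.5 kcal/mol; at B3LYP-D3(BJ)/def2-TZVP it is -13.4 kcal/mol; that is a shift of -1.9 kcal/mol. Over 203 counted steps of this class, the same change of level shifts the reaction energy by -2.5 kcal/mol in the median, by -3.3 kcal/mol to -1.8 kcal/mol in eight of ten; among those counted, this step lies inside that span. For a further step of this class, its reaction energy at B3LYP-D3(BJ)/def2-SVP less 2.5 kcal/mol stands for the one at B3LYP-D3(BJ)/def2-TZVP, with a margin of 0.8 kcal/mol, that span's farthest reach from its median; what the margin covers is the shift's spread among the counted steps, not the error of either level. Worked on this step, -11.5 kcal/mol less 2.5 kcal/mol makes -14.0 kcal/mol; the value computed at B3LYP-D3(BJ)/def2-TZVP is -13.4 kcal/mol, a gap of 0.6 kcal/mol, inside the margin.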